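What can be read off before any energy is named? The reaction as drawn is `[N-:4]=[N+:5]=[O:3].CC(C)(C)OC(=O)[CH:1]=[CH2:2]>>CC(C)(C)OC(=O)[C@@H:1]1[N:4]=[N:5][O:3][CH2:2]1`, and its partner is `[N-:4]=[N+:5]=[O:3].CC(C)(C)[CH:1]=[CH2:2]>>CC(C)(C)[C@H:1]1[N:4]=[N:5][O:3][CH2:2]1`. In both, nitrous oxide adds across the double bond of a terminal alkene: O3 forms a new bond to C2, N4 forms a new bond to C1, and a ring of five atoms closes. C2 is a plain methylene end in both reactions. C1 carries the change: a tert-butoxycarbonyl group in one member, a tert-butyl group in the other. The varied group sits directly on an atom that takes on a new bond.

What should such a swap do to the barrier? From the structures the forecaster expected the ester group to pull down the alkene's unoccupied orbital and make C1 more receptive to N4, mistaking C1 for the electrophilic end, which in an acrylate is the far carbon, C2. The forecaster reasoned that the tert-butyl group would raise the alkene's orbitals by donation and hamper the approach of N4 to C1. The forecaster concluded that the ester member would have the lower barrier by a clear gap.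

The level is ωB97M-V/def2-TZVP//B3LYP-D3(BJ)/def2-SVP in the gas phase, the energies are given in electronic energy and a barrier is counted from the separated molecules, unless something else is named. The blind forecast that the tert-butoxycarbonyl member would have the lower barrier holds: the barrier in electronic energy above the separated molecules at ωB97M-V/def2-TZVP//B3LYP-D3(BJ)/def2-SVP in the gas phase for the tert-butoxycarbonyl member, 27.2 kcal/mol, is lower than that for the tert-butyl member, 29.1 kcal/mol. How wide is the gap between the two? The barrier in electronic energy above the separated molecules at ωB97M-V/def2-TZVP//B3LYP-D3(BJ)/def2-SVP in the gas phase of the tert-butoxycarbonyl member lies 1.9 kcal/mol below that of the tert-butyl member. The blind forecast of 4.0 kcal/mol for the gap by which the tert-butoxycarbonyl member would lie below the other, both barriers taken in electronic energy above the separated molecules at ωB97M-V/def2-TZVP//B3LYP-D3(BJ)/def2-SVP in the gas phase, came out 2.1 kcal/mol too large.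

Two barriers alone do not tell what differs at the saddle point. What has to be known is how each new bond stands there, one bond at a time. The group stands on C1. The bond to ask about next is N4-C1, the one that closes on that atom. Bond orders are Wiberg bond orders in the IAO basis, at B3LYP-D3(BJ)/def2-SVP. The two members are about the same in the N4-C1 distance and the share of its change in bond order that N4-C1 has made, all at the transition state.

That leaves O3-C2, the new bond at the methylene end. How long is it at each transition state? O3-C2 at the transition state of the tert-butoxycarbonyl member, 1.98 Å, is shorter than that bond at the transition state of the tert-butyl member, 2.06 Å. How far has it come in bond order? The share of its change in bond order that O3-C2 has made at the transition state of the tert-butoxycarbonyl member, 43%, is larger than that at the transition state of the tert-butyl member, 37%. Where does each transition state stand on the path? The transition state is central in both members. And where does the step end, once the ring stands? The reaction energy in electronic energy between the separate, relaxed molecules of the two sides at ωB97M-V/def2-TZVP//B3LYP-D3(BJ)/def2-SVP in the gas phase for the tert-butyl member, -13.3 kcal/mol, is lower than that for the tert-butoxycarbonyl member, -8.5 kcal/mol.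

Does the O3-C2 distance at the transition state go along with the barrier in this pair?

In this pair the lower barrier in electronic energy above the separated molecules at ωB97M-V/def2-TZVP//B3LYP-D3(BJ)/def2-SVP in the gas phase goes with the shorter O3-C2 distance at the transition state.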